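I start with what is drawn. The reactant is `C=[C:1](C)/[C:4]([OH:3])=[C:6](\C)N`. C4 carries the hydroxyl oxygen O3. C4 is double-bonded to C6. C6 carries a methyl group and an amino group. C1 is the inner carbon of an isopropenyl group, with its own methyl and a terminal methylene, and it hangs on C4.

Now the product, `[H]/[O+:3]=[C-:4]/[C:6](C)(N)[C:1](=C)C`. The isopropenyl group has moved. C6-C1 forms. C4-C1 breaks. C4-C6 drops to a single bond, and C4-O3 rises to a double bond as drawn, with a formal plus on O3 and a formal minus on C4. C6 now has four substituents. C1, C4 and C6 are the three reacting atoms, so the transition state is a ring of three.

What would one expect from that alone? The forecaster reasoned that the step trades a substituted double bond for a divalent carbon, so the product should lie high above the reactant. It reasoned that the hydroxyl group would soften this cost somewhat. The forecaster argued that the return migration should cost next to nothing, so the barrier was expected to stand only slightly above the product. The forecaster concluded that the transition state should look like the product and come late. The forecaster pictured the migrating group sliding through a bridged arrangement, and it thought that the old and the new bond would change together. It expected no intermediate and no hidden stop, so the path should run in one stage.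

Now I walk the path. Conventions come before anything else: the level is B3LYP-D3(BJ)/def2-SVP in the gas phase and the energies are given in electronic energy, unless something else is named; a barrier is counted from the minimum at the reactant end of the path. Also, the bond orders are of Wiberg's kind, in the IAO basis.

I look at where C1 stands between its two partners near the start of the stretch. The calculation gives a clear reading there: at 27% of the stretch of the path in which the bonds change the electronic energy at B3LYP-D3(BJ)/def2-SVP in the gas phase is 42.9 kcal/mol above the minimum at the reactant end of the path, with C6-C1 at 2.16 Å (bond order 0.11), C4-C1 at 1.53 Å (0.98).

Next I want the region of the top. What do the two lengths and the two bond orders look like there? In the calculation, at 75% of that stretch the energy is 66.0 kcal/mol, with C6-C1 at 1.77 Å (bond order 0.62), C4-C1 at 1.95 Å (0.39).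

Where exactly is the top? According to the calculation, the transition state comes at 72% of the stretch of the path in which the bonds change. On the position: the blind forecast that the transition state would be late holds: judged by how far the bond changes have come, the transition state is late.

Now the two bonds of the shift. For the new bond, C6-C1 reaches half of its change at 64% of the stretch of the path in which the bonds change. For the old bond, C4-C1 reaches half of its change at 65% of that stretch. At the top itself, C4-C1 and C6-C1 are about equally far along at the transition state. On the sequence: the blind forecast that the two bonds would change together along the path is left without a verdict here.

How many stages does the path have? On its shape: the forecast that the path would run in one stage holds: the path has a single stage.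

That leaves the height. The calculation gives a barrier of 66.3 kcal/mol in electronic energy above the minimum at the reactant end of the path at B3LYP-D3(BJ)/def2-SVP in the gas phase. With the second functional on the same geometry it gives a barrier of 63.2 kcal/mol in electronic energy above the minimum at the reactant end of the path at ωB97M-V/def2-TZVP//B3LYP-D3(BJ)/def2-SVP in the gas phase. On the height: the blind forecast of 58.0 kcal/mol for the barrier in electronic energy above the minimum at the reactant end of the path at B3LYP-D3(BJ)/def2-SVP in the gas phase came out 8.3 kcal/mol too low.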